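`Clc1cc[n:3][c:7]([N:1]=[N+:2]=[N-:9])c1`

The pyridine ring carries an azide group on C7, bound through N1, and C7 stands next to the ring nitrogen N3. A chlorine sits on the ring carbon opposite N3. The step as drawn is `Clc1cc[n:3][c:7]([N:1]=[N+:2]=[N-:9])c1>>Clc1cc[n:3]2[n:9][n:2][n:1][c:7]2c1`. As drawn, from left to right, this step is an azide-tetrazole ring closure.

Which bond is new? N3-N9 forms, joining the ring nitrogen to the terminal nitrogen of the azide. The product carries a five-membered ring fused to the pyridine ring.

What should set the height of the barrier? The forecaster pictured the lone pair of N3 attacking N9. The forecaster reasoned that the chlorine would weaken N3 as a nucleophile and raise the barrier slightly. The forecaster expected the electron-poor ring to polarize the azide and help the closure. It thought that bending the linear azide would cost energy. The forecaster judged that a cyclic transition state would keep this cost in check.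

And what should the balance of the step be? The forecaster reasoned that the new sigma bond and the bicyclic system would nearly cancel against the lost lone pair of N3. It expected the chlorine to trim the margin a little. The forecaster concluded that the step would be mildly exothermic.

How high is the climb? Unless something else is named, an energy here is an electronic energy at ωB97M-V/def2-TZVP on geometries from B3LYP-D3(BJ)/def2-SVP in the gas phase, and a barrier is counted from the reactant at its lowest located minimum. The calculation finds a barrier of 20.5 kcal/mol in electronic energy above the reactant at its lowest located minimum at ωB97M-V/def2-TZVP//B3LYP-D3(BJ)/def2-SVP in the gas phase. The blind forecast of 24.0 kcal/mol for the barrier in electronic energy above the reactant at its lowest located minimum at ωB97M-V/def2-TZVP//B3LYP-D3(BJ)/def2-SVP in the gas phase was 3.5 kcal/mol too high.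

Does the kind of energy alter that figure? With zero-point energy there stands a barrier of 19.9 kcal/mol in electronic energy with zero-point energy above the reactant at its lowest located minimum at ωB97M-V/def2-TZVP//B3LYP-D3(BJ)/def2-SVP in the gas phase. The enthalpy of activation is the heat content of the saddle point minus that of the reactant, with vibrational and thermal energy counted in. The next entry is a barrier of 19.3 kcal/mol in enthalpy above the reactant at its lowest located minimum at ωB97M-V/def2-TZVP//B3LYP-D3(BJ)/def2-SVP in the gas phase. At the level of the geometries, going from electronic energy to enthalpy at B3LYP-D3(BJ)/def2-SVP in the gas phase lowers the barrier, counted from the reactant at its lowest located minimum, by 1.2 kcal/mol. The harmonic treatment yields a barrier of 20.8 kcal/mol in free energy (harmonic, 1 atm) above the reactant at its lowest located minimum at ωB97M-V/def2-TZVP//B3LYP-D3(BJ)/def2-SVP in the gas phase, and the other standard state yields a barrier of 20.8 kcal/mol in free energy (harmonic, 1 M) above the reactant at its lowest located minimum at ωB97M-V/def2-TZVP//B3LYP-D3(BJ)/def2-SVP in the gas phase. The low modes after Grimme give a barrier of 20.6 kcal/mol in free energy (low modes after Grimme, 1 atm) above the reactant at its lowest located minimum at ωB97M-V/def2-TZVP//B3LYP-D3(BJ)/def2-SVP in the gas phase, with a barrier of 20.6 kcal/mol in free energy (low modes after Grimme, 1 M) above the reactant at its lowest located minimum at ωB97M-V/def2-TZVP//B3LYP-D3(BJ)/def2-SVP in the gas phase beside it.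

Does the functional alter it? Keeping the structures of the saddle point and of the minima on both sides as B3LYP-D3(BJ)/def2-SVP gave them, the barrier in electronic energy above the reactant at its lowest located minimum in the gas phase is 21.0 kcal/mol at B3LYP-D3(BJ)/def2-SVP, 23.1 kcal/mol at M06-2X/6-311+G(d,p), 24.0 kcal/mol at M06-2X/def2-TZVP, 22.3 kcal/mol at ωB97X-D/def2-TZVP and 20.5 kcal/mol at ωB97M-V/def2-TZVP. Taken as shifts, set against B3LYP-D3(BJ)/def2-SVP, M06-2X/6-311+G(d,p)//B3LYP-D3(BJ)/def2-SVP raises the barrier, counted from the reactant at its lowest located minimum, by 2.0 kcal/mol, both in electronic energy in the gas phase. Next, set against B3LYP-D3(BJ)/def2-SVP, M06-2X/def2-TZVP//B3LYP-D3(BJ)/def2-SVP raises the barrier, counted from the reactant at its lowest located minimum, by 3.0 kcal/mol, both in electronic energy in the gas phase. Then, set against B3LYP-D3(BJ)/def2-SVP, ωB97X-D/def2-TZVP//B3LYP-D3(BJ)/def2-SVP raises the barrier, counted from the reactant at its lowest located minimum, by 1.2 kcal/mol, both in electronic energy in the gas phase.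

What does a surrounding medium do? Two solvents, each in two models, answer that. Going from the gas phase to a conductor-like polarizable continuum model of acetonitrile at B3LYP-D3(BJ)/def2-SVP, in electronic energy, lowers the barrier, counted from the reactant at its lowest located minimum, by 1.4 kcal/mol. Next, going from the gas phase to the SMD (solvation model based on density) continuum model of acetonitrile at B3LYP-D3(BJ)/def2-SVP, in electronic energy, lowers the barrier, counted from the reactant at its lowest located minimum, by 2.2 kcal/mol. Then, going from the gas phase to a conductor-like polarizable continuum model of toluene at B3LYP-D3(BJ)/def2-SVP, in electronic energy, moves the barrier, counted from the reactant at its lowest located minimum, by 0.7 kcal/mol, which counts as about the same. Finally, going from the gas phase to the SMD (solvation model based on density) continuum model of toluene at B3LYP-D3(BJ)/def2-SVP, in electronic energy, lowers the barrier, counted from the reactant at its lowest located minimum, by 1.4 kcal/mol.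

Where does the step lead? The geometry's own level has a reaction energy of 2.5 kcal/mol in electronic energy between the minima at the two ends of the path at B3LYP-D3(BJ)/def2-SVP in the gas phase. The path has a reaction energy of -3.1 kcal/mol in electronic energy between the minima at the two ends of the path at ωB97M-V/def2-TZVP//B3LYP-D3(BJ)/def2-SVP in the gas phase. The two sides have a reaction energy of -3.1 kcal/mol in electronic energy between the separate, relaxed molecules of the two sides at ωB97M-V/def2-TZVP//B3LYP-D3(BJ)/def2-SVP in the gas phase. The blind forecast of -3.0 kcal/mol for the reaction energy in electronic energy between the separate, relaxed molecules of the two sides at ωB97M-V/def2-TZVP//B3LYP-D3(BJ)/def2-SVP in the gas phase was 0.1 kcal/mol too high, which counts as a hit.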